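Student: When somebody quotes "the barrier" of this cycloaddition, which number do they mean?

Tutor: Let us look at the molecules before any number. The diene `[CH2:9]=[C:1](C)/[CH:6]=[CH:4]/C` carries a methyl group on C1 and another on C4. C9 is an unsubstituted methylene end. The alkene `[CH2:2]=[CH:5]C=O` carries the aldehyde group on C5, and C2 is again a bare methylene end. C9-C2 forms and C4-C5 forms in the same step. C9-C1, C6-C4 and C2-C5 each drop to a single bond, and C1-C6 rises to a double bond. The product `C[C:1]1=[CH:6][C@@H:4](C)[C@H:5](C=O)[CH2:2][CH2:9]1` is a cyclohexene with the methyl group of C4 and the aldehyde group of C5 on neighbouring ring carbons. At the saddle point the reacting atoms form a ring of six, in the exo shape, with the aldehyde's carbonyl group s-cis to the C2-C5 double bond.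

A forecaster who saw only these structures reasoned that the methyl groups push electron density into the diene while the aldehyde group pulls density out of the alkene. It reasoned that such a pairing should let the step go without a catalyst. The forecaster thought that placing the methyl group and the aldehyde group on adjacent carbons would cost something, and that the exo, s-cis arrangement would cost something as well. The climb was therefore expected to lie somewhat above that of an unsubstituted diene with the same alkene. Two pi bonds are traded for two sigma bonds, so the forecaster expected a strong release of energy.

Now a convention is needed: barriers are counted from the separated molecules; unless something else is named they are given in electronic energy, in the gas phase, at ωB97M-V/def2-TZVP//B3LYP-D3(BJ)/def2-SVP. For this saddle point the calculation finds a barrier of 17.3 kcal/mol in electronic energy above the separated molecules at ωB97M-V/def2-TZVP//B3LYP-D3(BJ)/def2-SVP in the gas phase. On the height of the climb, the blind forecast of 20.5 kcal/mol for the barrier in electronic energy above the separated molecules at ωB97M-V/def2-TZVP//B3LYP-D3(BJ)/def2-SVP in the gas phase came out 3.2 kcal/mol too high. The blind forecast of -38.0 kcal/mol for the reaction energy in electronic energy between the separate, relaxed molecules of the two sides at ωB97M-V/def2-TZVP//B3LYP-D3(BJ)/def2-SVP in the gas phase came out 6.2 kcal/mol too high.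

That was only one kind of energy. Next, going from electronic energy to electronic energy with zero-point energy at B3LYP-D3(BJ)/def2-SVP in the gas phase raises the barrier, counted from the separated molecules, by 1.6 kcal/mol. The enthalpy of activation is the enthalpy of the saddle point minus that of the starting molecules, thermal terms included. For it, going from electronic energy to enthalpy at B3LYP-D3(BJ)/def2-SVP in the gas phase moves the barrier, counted from the separated molecules, by 1.0 kcal/mol, which counts as about the same. The free energy comes next: going from electronic energy to free energy (harmonic, 1 atm) at B3LYP-D3(BJ)/def2-SVP in the gas phase raises the barrier, counted from the separated molecules, by 13.6 kcal/mol. With the low modes treated after Grimme the same saddle point has a barrier of 31.7 kcal/mol in free energy (low modes after Grimme, 1 atm) above the separated molecules at ωB97M-V/def2-TZVP//B3LYP-D3(BJ)/def2-SVP in the gas phase. Changing the standard state leaves a barrier of 29.8 kcal/mol in free energy (low modes after Grimme, 1 M) above the separated molecules at ωB97M-V/def2-TZVP//B3LYP-D3(BJ)/def2-SVP in the gas phase.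

Then comes the level of theory: keeping the structures of the saddle point and of the minima on both sides as B3LYP-D3(BJ)/def2-SVP gave them, the barrier in electronic energy above the separated molecules in the gas phase is 9.5 kcal/mol at B3LYP-D3(BJ)/def2-SVP, 13.3 kcal/mol at B3LYP-D3(BJ)/def2-TZVP, 16.3 kcal/mol at M06-2X/def2-TZVP, 16.8 kcal/mol at ωB97X-D/def2-TZVP and 17.3 kcal/mol at ωB97M-V/def2-TZVP. Last, the medium: going from the gas phase to a conductor-like polarizable continuum model of toluene at B3LYP-D3(BJ)/def2-SVP, in electronic energy, moves the barrier, counted from the separated molecules, by 0.1 kcal/mol, which counts as about the same, and going from the gas phase to a conductor-like polarizable continuum model of acetonitrile at B3LYP-D3(BJ)/def2-SVP, in electronic energy, moves the barrier, counted from the separated molecules, by 0.1 kcal/mol, which counts as about the same.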